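`CO[C:8]([CH:3]=[CH2:9])=[CH2:6].C[N:7]=[O:1]`

Six atoms carry every change of bonding in this step: O1, N7, C6, C8, C3 and C9, which at the saddle point make up a ring of six reacting atoms, in the exo arrangement. The diene `[CH2:9]=[CH:3][C:8](=[CH2:6])OC` offers its two methylene ends, C6 and C9, and bears a methoxy group on C8. The partner `C[N:7]=[O:1]` offers the nitrogen-oxygen double bond, with a methyl group on N7. With labels the step is `CO[C:8]([CH:3]=[CH2:9])=[CH2:6].C[N:7]=[O:1]>>CO[C:8]1=[CH:3][CH2:9][O:1][N:7](C)[CH2:6]1`.

The drawn structures fix the bookkeeping. C6-N7 forms and C9-O1 forms, so that nitrogen ends up next to the carbon chain that carries the methoxy group. C6-C8 drops to a single bond, C3-C9 drops to a single bond, and N7-O1 drops to a single bond. C8-C3 rises to a double bond. The product `COC1=CCON(C)C1` keeps the methoxy group on that new double bond.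

The saddle point and the minima on both sides were optimised at B3LYP-D3(BJ)/def2-SVP; every other level discussed below is a single point on those structures. Two questions are open. How high is the barrier at each of these levels? And what does each of them give for the reaction energy?

As to convention, barriers are counted from the separated molecules; unless something else is named they are given in electronic energy, in the gas phase, at B3LYP-D3(BJ)/def2-SVP. For the climb to the saddle point, keeping the structures of the saddle point and of the minima on both sides as B3LYP-D3(BJ)/def2-SVP gave them, the barrier in electronic energy above the separated molecules in the gas phase is 13.4 kcal/mol at B3LYP-D3(BJ)/def2-SVP, 12.5 kcal/mol at B3LYP-D3(BJ)/6-31G(d), 19.9 kcal/mol at M06-2X/6-31G(d), 23.4 kcal/mol at M06-2X/def2-TZVP and 12.5 kcal/mol at PBE0-D3(BJ)/def2-SVP.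

The reaction energies form a separate set. The geometry's own level yields a -36.5 kcal/mol reaction energy in electronic energy between the separate, relaxed molecules of the two sides at B3LYP-D3(BJ)/def2-SVP in the gas phase. Next stands a -35.8 kcal/mol reaction energy in electronic energy between the separate, relaxed molecules of the two sides at B3LYP-D3(BJ)/6-31G(d)//B3LYP-D3(BJ)/def2-SVP in the gas phase. The two single points that follow return a -41.8 kcal/mol reaction energy in electronic energy between the separate, relaxed molecules of the two sides at M06-2X/6-31G(d)//B3LYP-D3(BJ)/def2-SVP in the gas phase and a -36.8 kcal/mol reaction energy in electronic energy between the separate, relaxed molecules of the two sides at M06-2X/def2-TZVP//B3LYP-D3(BJ)/def2-SVP in the gas phase. The remaining level has a -44.1 kcal/mol reaction energy in electronic energy between the separate, relaxed molecules of the two sides at PBE0-D3(BJ)/def2-SVP//B3LYP-D3(BJ)/def2-SVP in the gas phase.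

What is shown here concerns these levels and this one saddle point. The differences in the barrier are taken in the same order of levels. Set against B3LYP-D3(BJ)/def2-SVP, B3LYP-D3(BJ)/6-31G(d)//B3LYP-D3(BJ)/def2-SVP moves the barrier, counted from the separated molecules, by 0.9 kcal/mol, which counts as about the same, both in electronic energy in the gas phase. Set against B3LYP-D3(BJ)/def2-SVP, M06-2X/6-31G(d)//B3LYP-D3(BJ)/def2-SVP raises the barrier, counted from the separated molecules, by 6.5 kcal/mol, both in electronic energy in the gas phase. Set against B3LYP-D3(BJ)/def2-SVP, M06-2X/def2-TZVP//B3LYP-D3(BJ)/def2-SVP raises the barrier, counted from the separated molecules, by 10.0 kcal/mol, both in electronic energy in the gas phase. Set against B3LYP-D3(BJ)/def2-SVP, PBE0-D3(BJ)/def2-SVP//B3LYP-D3(BJ)/def2-SVP moves the barrier, counted from the separated molecules, by 0.8 kcal/mol, which counts as about the same, both in electronic energy in the gas phase.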